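Two groups other than hydrogen sit on the reacting carbons of `Cl[C+:1]([CH:5]=[CH2:7])[C:2](c1ccccc1)=[CH2:9]>>Cl[C:1]1=[C:2](c2ccccc2)[CH2:9][CH2:7][CH+:5]1`: a chlorine atom on C1 and a phenyl group on C2. The step drawn here, read from left to right, is a 4 pi electrocyclic ring closure of a pentadienyl cation. The reactant `[CH2:7]=[CH:5][C+:1](Cl)[C:2](=[CH2:9])c1ccccc1` is an open chain of five carbons in the sequence C7, C5, C1, C2 and C9, with the formal positive charge drawn on the middle atom, C1. That atom holds the chlorine and bears no hydrogen. One neighbour of C1 is C5, which bears one hydrogen and is joined by a double bond to the methylene end C7; the two atoms make up a vinyl group. The other neighbour is C2, which holds the phenyl group, bears no hydrogen and is joined by a double bond to the methylene end C9. The atoms C7 and C9 stand at the two ends of the chain, and they are the atoms that become bonded to each other. C7-C9 forms, and it is the one new bond of the step. C7-C5 drops to a single bond, and C2-C9 drops to a single bond. No bond breaks in the step as drawn. The product `Cl[C:1]1=[C:2](c2ccccc2)[CH2:9][CH2:7][CH+:5]1` has a new five-membered ring of C1, C2, C9, C7 and C5. In it C1 holds the chlorine and is joined to C2 by a double bond, C2 holds the phenyl group, C9 and C7 are ring methylene groups, and the formal positive charge is drawn on C5, which bears one hydrogen. Counted from the reactant at its lowest located minimum: electronic energies, gas phase, geometries from B3LYP-D3(BJ)/def2-SVP throughout. From M06-2X/def2-TZVP to ωB97M-V/def2-TZVP this step's barrier goes from 6.9 kcal/mol to 6.2 kcal/mol: by -0.7 kcal/mol. The class's own record, 188 steps computed alike: a median move of -1.2 kcal/mol, eight of ten from -1.7 kcal/mol to -0.8 kcal/mol: this step lies over the upper end of that span. A next step of this class computed alike: its barrier at M06-2X/def2-TZVP plus the class's median, give or take 0.5 kcal/mol, is what to expect at ωB97M-V/def2-TZVP: it held in eight of ten or more of these steps. On this step itself 6.9 kcal/mol with the median added gives 5.7 kcal/mol, 0.5 kcal/mol from the 6.2 kcal/mol at ωB97M-V/def2-TZVP: within that allowance; that allowance is the span's longer side: a step can lie beyond the nearer end of the span and within the allowance; without the median added the miss is 0.7 kcal/mol; this step is itself among the 188 steps counted.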